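`C[C:6](C)=[C:1]=O.C[C:5]#[C:3]C(F)F`

Read the structures first. C1 bears the oxygen and is double-bonded to C6, which carries two methyl groups. In the other partner, C5 and C3 share a triple bond: C5 carries a methyl group and C3 a difluoromethyl group. As drawn: `C[C:6](C)=[C:1]=O.C[C:5]#[C:3]C(F)F>>C[C:6]1(C)[C:1](=O)[C:3](C(F)F)=[C:5]1C`. C6-C5 and C1-C3 are the new bonds, C6-C1 drops to a single bond, and C3-C5 drops from a triple to a double bond. The drawn product holds a ring of four carbons. As drawn, from left to right, this step is a [2+2] cycloaddition of a ketene with an alkyne to a cyclobutenone.

Now the expectations from structure alone. The forecaster reasoned that alkynes should meet ketenes less readily than alkenes, because C3 and C5 had to bend appreciably on the way to the saddle point. The forecaster thought the two methyl groups on C6 would make the ketene more electron rich. It thought the methyl on C5 would help the alkyne act as a donor toward C1. It expected the difluoromethyl group on C3 to lower the electron density at the alkyne somewhat. The forecaster reasoned that trading two pi bonds for two sigma bonds would make the step strongly exothermic. It expected the four-membered ring to give back part of that gain. It thought the conjugated enone would add some stability.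

Time for numbers. Energies are given in electronic energy at ωB97M-V/def2-TZVP//B3LYP-D3(BJ)/def2-SVP in the gas phase, unless something else is named, and a barrier is counted from the complex of the two partners. The calculation arrives at a barrier in electronic energy above the complex of the two partners at ωB97M-V/def2-TZVP//B3LYP-D3(BJ)/def2-SVP in the gas phase that comes to 28.5 kcal/mol. The blind forecast of 27.0 kcal/mol for the barrier in electronic energy above the complex of the two partners at ωB97M-V/def2-TZVP//B3LYP-D3(BJ)/def2-SVP in the gas phase lies 1.5 kcal/mol under the calculated value and counts as a hit.

Next on the ladder of energy kinds stands a barrier in electronic energy with zero-point energy above the complex of the two partners at ωB97M-V/def2-TZVP//B3LYP-D3(BJ)/def2-SVP in the gas phase that comes to 28.0 kcal/mol. Then comes a barrier in enthalpy above the complex of the two partners at ωB97M-V/def2-TZVP//B3LYP-D3(BJ)/def2-SVP in the gas phase that comes to 27.0 kcal/mol. Thermal and entropy terms bring a barrier in free energy (harmonic, 1 atm) above the complex of the two partners at ωB97M-V/def2-TZVP//B3LYP-D3(BJ)/def2-SVP in the gas phase that comes to 30.7 kcal/mol. Note to self on low modes after Grimme: each vibration's entropy lies between that of a harmonic oscillator and that of a free rotor, the softer the vibration the closer to the rotor, while zero-point energy and enthalpy stay harmonic. That treatment yields a barrier in free energy (low modes after Grimme, 1 atm) above the complex of the two partners at ωB97M-V/def2-TZVP//B3LYP-D3(BJ)/def2-SVP in the gas phase that comes to 29.5 kcal/mol. On the standard state, the harmonic route has a barrier in free energy (harmonic, 1 M) above the complex of the two partners at ωB97M-V/def2-TZVP//B3LYP-D3(BJ)/def2-SVP in the gas phase that comes to 30.7 kcal/mol. The other route has a barrier in free energy (low modes after Grimme, 1 M) above the complex of the two partners at ωB97M-V/def2-TZVP//B3LYP-D3(BJ)/def2-SVP in the gas phase that comes to 29.5 kcal/mol.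

Turning to the level of theory, on the geometries optimised at B3LYP-D3(BJ)/def2-SVP, the saddle point's and those of the minima on both sides, the barrier in electronic energy above the complex of the two partners in the gas phase comes to 23.8 kcal/mol at B3LYP-D3(BJ)/def2-SVP, 22.8 kcal/mol at B3LYP-D3(BJ)/6-31G(d), 24.5 kcal/mol at B3LYP-D3(BJ)/def2-TZVP, 20.9 kcal/mol at PBE0-D3(BJ)/def2-TZVP and 28.5 kcal/mol at ωB97M-V/def2-TZVP. Shift by shift, set against B3LYP-D3(BJ)/def2-SVP, B3LYP-D3(BJ)/6-31G(d)//B3LYP-D3(BJ)/def2-SVP moves the barrier, counted from the complex of the two partners, by 1.0 kcal/mol, which counts as about the same, both in electronic energy in the gas phase. Next, set against B3LYP-D3(BJ)/def2-SVP, B3LYP-D3(BJ)/def2-TZVP//B3LYP-D3(BJ)/def2-SVP moves the barrier, counted from the complex of the two partners, by 0.7 kcal/mol, which counts as about the same, both in electronic energy in the gas phase. The third comparison: set against B3LYP-D3(BJ)/def2-SVP, PBE0-D3(BJ)/def2-TZVP//B3LYP-D3(BJ)/def2-SVP lowers the barrier, counted from the complex of the two partners, by 2.9 kcal/mol, both in electronic energy in the gas phase.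

Continuum solvent comes last: going from the gas phase to a conductor-like polarizable continuum model of acetonitrile at B3LYP-D3(BJ)/def2-SVP, in electronic energy, lowers the barrier, counted from the complex of the two partners, by 2.8 kcal/mol, and going from the gas phase to the SMD (solvation model based on density) continuum model of acetonitrile at B3LYP-D3(BJ)/def2-SVP, in electronic energy, lowers the barrier, counted from the complex of the two partners, by 2.8 kcal/mol. A second solvent completes the set: going from the gas phase to a conductor-like polarizable continuum model of toluene at B3LYP-D3(BJ)/def2-SVP, in electronic energy, lowers the barrier, counted from the complex of the two partners, by 1.4 kcal/mol, and going from the gas phase to the SMD (solvation model based on density) continuum model of toluene at B3LYP-D3(BJ)/def2-SVP, in electronic energy, lowers the barrier, counted from the complex of the two partners, by 1.6 kcal/mol.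

The step closes with a reaction energy in electronic energy between the minima at the two ends of the path at ωB97M-V/def2-TZVP//B3LYP-D3(BJ)/def2-SVP in the gas phase that comes to -42.9 kcal/mol. The calculation also holds a reaction energy in electronic energy between the minima at the two ends of the path at B3LYP-D3(BJ)/def2-SVP in the gas phase that comes to -42.4 kcal/mol. The blind forecast of -45.0 kcal/mol for the reaction energy in electronic energy between the minima at the two ends of the path at ωB97M-V/def2-TZVP//B3LYP-D3(BJ)/def2-SVP in the gas phase lies 2.1 kcal/mol under the calculated value.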